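Take the reaction as drawn, `C1CO[B:2]([CH2:7][CH:6]=[CH2:9])O1.FC[CH:4]=[O:8]>>FC[C@H:4]([CH2:9][CH:6]=[CH2:7])[O:8][B:2]1OCCO1`, and look at what sits on the reacting atoms. B2 carries two oxygens of a ring, and that ring has five members. Its third substituent is the allyl chain, bound through the methylene C7; along that chain come C6 and then C9, the methylene end of the carbon-carbon double bond. In the other molecule C4 is the carbonyl carbon, double-bonded to O8, and right next to C4 stands a fluoromethyl group. What must change? C9-C4 forms, B2-O8 forms and C7-B2 breaks, while C6-C7 rises to a double bond, C9-C6 drops to a single bond and O8-C4 drops to a single bond. As drawn, from left to right, this step is an allylboration of an aldehyde. At the transition state of the calculation the reacting atoms form a ring of six atoms, in a boat.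

So how high is that saddle point, and what do you mean when you say "the barrier"? Does the number stay put when you change the kind of energy, the level or the medium? Energies are given in electronic energy at ωB97M-V/def2-TZVP//B3LYP-D3(BJ)/def2-SVP in the gas phase, unless something else is named, and a barrier is counted from the separated molecules.

Start with the bare electronic energy: the calculation has a barrier of 10.2 kcal/mol in electronic energy above the separated molecules at ωB97M-V/def2-TZVP//B3LYP-D3(BJ)/def2-SVP in the gas phase. Now the first correction. Zero-point energy is the vibrational energy that a molecule keeps even in its lowest state. With that term you get a barrier of 12.5 kcal/mol in electronic energy with zero-point energy above the separated molecules at ωB97M-V/def2-TZVP//B3LYP-D3(BJ)/def2-SVP in the gas phase. Enthalpy comes next, with a barrier of 11.0 kcal/mol in enthalpy above the separated molecules at ωB97M-V/def2-TZVP//B3LYP-D3(BJ)/def2-SVP in the gas phase. Free energy follows, with a barrier of 28.6 kcal/mol in free energy (harmonic, 1 atm) above the separated molecules at ωB97M-V/def2-TZVP//B3LYP-D3(BJ)/def2-SVP in the gas phase. And if you treat the low modes differently? You then have a barrier of 27.5 kcal/mol in free energy (low modes after Grimme, 1 atm) above the separated molecules at ωB97M-V/def2-TZVP//B3LYP-D3(BJ)/def2-SVP in the gas phase. And the standard state? Switch it, and the harmonic treatment gives a barrier of 26.7 kcal/mol in free energy (harmonic, 1 M) above the separated molecules at ωB97M-V/def2-TZVP//B3LYP-D3(BJ)/def2-SVP in the gas phase. The low-mode treatment then gives a barrier of 25.6 kcal/mol in free energy (low modes after Grimme, 1 M) above the separated molecules at ωB97M-V/def2-TZVP//B3LYP-D3(BJ)/def2-SVP in the gas phase.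

Now hold the structures fixed and change the method: what do you see? Keeping the structures of the saddle point and of the minima on both sides as B3LYP-D3(BJ)/def2-SVP gave them, the barrier in electronic energy above the separated molecules in the gas phase is 3.6 kcal/mol at B3LYP-D3(BJ)/def2-SVP, 10.4 kcal/mol at B3LYP-D3(BJ)/def2-TZVP, 7.8 kcal/mol at M06-2X/6-311+G(d,p) and 10.2 kcal/mol at ωB97M-V/def2-TZVP. Look at the comparisons one at a time. Going from B3LYP-D3(BJ)/def2-SVP to B3LYP-D3(BJ)/def2-TZVP//B3LYP-D3(BJ)/def2-SVP, in electronic energy in the gas phase, raises the barrier, counted from the separated molecules, by 6.8 kcal/mol. Likewise, going from B3LYP-D3(BJ)/def2-SVP to M06-2X/6-311+G(d,p)//B3LYP-D3(BJ)/def2-SVP, in electronic energy in the gas phase, raises the barrier, counted from the separated molecules, by 4.2 kcal/mol.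

Last, what does a continuum medium do to the barrier? Going from the gas phase to a conductor-like polarizable continuum model of acetonitrile at B3LYP-D3(BJ)/def2-SVP, in electronic energy, raises the barrier, counted from the separated molecules, by 1.2 kcal/mol. Beside it, going from the gas phase to the SMD (solvation model based on density) continuum model of acetonitrile at B3LYP-D3(BJ)/def2-SVP, in electronic energy, raises the barrier, counted from the separated molecules, by 1.2 kcal/mol. Turn to the other solvent, and going from the gas phase to a conductor-like polarizable continuum model of toluene at B3LYP-D3(BJ)/def2-SVP, in electronic energy, moves the barrier, counted from the separated molecules, by 0.7 kcal/mol, which counts as about the same. Beside that, going from the gas phase to the SMD (solvation model based on density) continuum model of toluene at B3LYP-D3(BJ)/def2-SVP, in electronic energy, moves the barrier, counted from the separated molecules, by 0.9 kcal/mol, which counts as about the same.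

And where does the step lead? The path ends with a reaction energy in electronic energy between the minima at the two ends of the path at B3LYP-D3(BJ)/def2-SVP in the gas phase that comes to -36.1 kcal/mol. The step shows a reaction energy in electronic energy between the minima at the two ends of the path at ωB97M-V/def2-TZVP//B3LYP-D3(BJ)/def2-SVP in the gas phase that comes to -36.1 kcal/mol.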